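Which bonds have to be made and broken to take `O=[C:4]=[CH:9]Cl.N#Cc1cccc([CH:3]=[O:8])c1>>N#Cc1cccc([C@@H:3]2[C@H:9](Cl)[C:4](=O)[O:8]2)c1` from left to right, and what does each molecule bring to the step?

The step drawn here, read from left to right, is a [2+2] cycloaddition of a ketene with a carbonyl compound to a beta-lactone.

Two bonds form, C9-C3 and C4-O8. C9-C4 is a double bond in the ketene, and it drops to a single bond. C3-O8 is the double bond of the aldehyde, and it drops to a single bond as well.

The ketene, `O=[C:4]=[CH:9]Cl`, is chloroketene, with C4 as its central carbon and C9 as its end carbon. The chlorine and one hydrogen sit on C9. Its partner, `N#Cc1cccc([CH:3]=[O:8])c1`, is a benzaldehyde: a benzene ring carrying a cyano group and, meta to it, the aldehyde group, with C3 as the carbonyl carbon and O8 as the carbonyl oxygen. C3 bears one hydrogen and the benzene ring.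

The right-hand side is a single molecule, `N#Cc1cccc([C@@H:3]2[C@H:9](Cl)[C:4](=O)[O:8]2)c1`. The new bonds close a four-membered ring in it. C4 is now the carbonyl carbon of the lactone, and O8 is its ring oxygen. C3 and C9 are both stereocentres in the product, each drawn with a defined configuration, and neither is a stereocentre in the reactants.

The class is one in which two molecules become one; everything here is at B3LYP-D3(BJ)/def2-SVP in the gas phase, the geometries and harmonic frequencies too; for both reaction energies the reactant side's energy is taken off the product side's: a difference between the separate, relaxed molecules of the two sides. The electronic reaction energy of this step, -33.3 kcal/mol, becomes -29.1 kcal/mol with zero-point energy: the correction amounts to +4.2 kcal/mol. Joining two molecules into one turns part of their free motion into vibrations; each vibration holds zero-point energy even at absolute zero, and the product side carries more of that energy. Class aside, over 22,029 computed steps in which two molecules become one, none larger than 28 non-hydrogen atoms, around a median of +4.5 kcal/mol, four in five of the corrections lie from +3.4 kcal/mol to +5.6 kcal/mol; for a step whose class is not counted, that gives: electronic reaction energy plus 4.5 kcal/mol, margin 1.1 kcal/mol. That margin comes from the classes counted, most of them cycloadditions, and holds less often outside them. Among 383 counted steps of this class the median correction is +4.8 kcal/mol; +4.2 kcal/mol to +5.2 kcal/mol holds four in five; this step's own correction lies at the lower end of that range. To estimate the reaction energy with zero-point energy of a further step of this class, add 4.8 kcal/mol to its electronic reaction energy and allow 0.6 kcal/mol (how far that range reaches from its median); the two margins come from how far the corrections scatter; the error of the level itself is in neither. Here the rule by the count of molecules yields -28.8 kcal/mol and the calculation -29.1 kcal/mol: a gap of 0.3 kcal/mol, inside that rule's margin of 1.1 kcal/mol. With the class's median instead, -33.3 kcal/mol plus 4.8 kcal/mol makes -28.5 kcal/mol, 0.6 kcal/mol away from the computed -29.1 kcal/mol, inside the class's margin of 0.6 kcal/mol; on this step the rule by the count of molecules is the closer of the two.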